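For the reaction `Br[C:3]#[N+:1][O-:4].C[C@H](Br)[CH:8]=[O:6]>>C[C@H](Br)[C@H:8]1[O:4][N:1]=[C:3](Br)[O:6]1`, which bonds change, how far and which way is its barrier corrected, and what margin belongs to a further reaction of its class?

The bonds change in a ring of five atoms at the saddle point, running C3, N1, O4, C8, O6 and back to C3. The step drawn here, read from left to right, is a 1,3-dipolar cycloaddition of a nitrile oxide to a carbonyl group.

The nitrile oxide is a chain of four heavy atoms: bromine on C3, C3 triple-bonded to N1, and N1 single-bonded to O4. As drawn, N1 carries a formal positive charge and O4 a formal negative charge. Bromine is the only substituent on C3, and O4 is a terminal oxygen. The other molecule is an aldehyde. Its carbonyl carbon, C8, bears one hydrogen and is double-bonded to O6. The remaining bond of C8 runs to a stereogenic carbon that carries a methyl group, a bromine atom and a hydrogen atom, and the drawing fixes its configuration. That carbon stands outside the reacting atoms, and its bonds are the same on both sides of the arrow.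

Two bonds form. C3-O6 joins the carbon of the nitrile oxide to the carbonyl oxygen, and O4-C8 joins the terminal oxygen of the nitrile oxide to the carbonyl carbon. C3-N1 drops to a double bond, and O6-C8 drops to a single bond. O4-N1 is drawn as a single bond on both sides of the arrow.

The product holds one new ring, with O4 and O6 as its oxygen atoms. In it C3 bears bromine, O6 and a double bond to N1, while C8 bears hydrogen, O4, O6 and the side chain with its bromine, and C8 is drawn as a stereogenic centre with a defined configuration. N1 and O4 carry no formal charge there, and the product is drawn as a neutral molecule.

B3LYP-D3(BJ)/def2-SVP for energies, geometries and harmonic frequencies alike, ideal gases at 298.15 K and 1 atm each; in this class two molecules meet at the saddle point, and barriers count from the separated molecules. Added here are the changes in zero-point energy and thermal enthalpy and the entropy term, which is minus the temperature times the change in entropy. In electronic energy 7.3 kcal/mol, in free energy 20.5 kcal/mol: this reaction's correction comes to +13.2 kcal/mol. By itself the entropy term is +13.1 kcal/mol: two molecules that moved freely are one unit at the saddle point, and that motion is now vibration. Four in five of 47 counted reactions of the class show a correction from +12.7 kcal/mol to +14.8 kcal/mol, median +13.7 kcal/mol; here it lies inside that range. Adding 13.7 kcal/mol to the electronic barrier of each of these reactions gave the one in free energy to within 1.1 kcal/mol in at least four cases in five: the margin to keep. 7.3 kcal/mol plus 13.7 kcal/mol makes 21.0 kcal/mol; computed: 20.5 kcal/mol; the gap, 0.5 kcal/mol, lies inside the margin.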